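How high is the barrier of this step, and how close did a forecast from the structures alone come?

Start with what the forecaster had in front of it: the two structures, the bonds that change, the level of theory and the medium. It had no energy, no distance and no bond order from the calculation. Here is the step, with numbers on the reacting atoms: `C[C:5](=[CH2:9])[CH2:1][S@@:4](C)=[N:8]C(=O)C#N>>C[C:5]([CH2:9][N:8](C(=O)C#N)[S:4]C)=[CH2:1]`

The step drawn here, read from left to right, is a [2,3] rearrangement of an allyl sulfilimine to an N-allyl sulfenamide.

Let us read the drawing together. On the left, S4 is bonded to a methyl group, to C1 of the allyl chain and, by a double bond, to N8. N8 in turn bears an acyl group that ends in a cyano group. In the allyl chain, C5 carries a methyl group and is doubly bonded to the methylene end C9. On the right, N8 holds three single bonds, to C9, to S4 and to the acyl carbon. S4 is left with its methyl group and N8. So C9-N8 is a new bond and C1-S4 is lost, while C5-C1 rises to a double bond and C9-C5 drops to a single bond.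

Before any number, follow the forecaster's reasoning step by step; you can do the same with a pencil. The forecaster reasoned that the step should release considerable energy, since a polarized and rather weak sulfur-nitrogen double bond would give way to ordinary single bonds. The forecaster thought that the acyl and cyano groups on N8 would make the nitrogen a weaker nucleophile toward C9, and that they would also stabilize the reactant. The forecaster judged the barrier by weighing these effects against each other. A step releasing so much energy should have a transition state resembling the reactant. The forecaster concluded that the transition state would be early. The forecaster pictured C1-S4 as stretched but unbroken and C9-N8 as still long. The forecaster reasoned from ordinary single-bond lengths to a distance for each of the two bonds.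

Now put the pencil down and open the calculation. You asked two things, and they belong together: each number below comes with what became of the matching part of the forecast. We take the barrier, then the two distances, then the look of the transition state.

What follows is electronic energy at ωB97M-V/def2-TZVP on geometries from B3LYP-D3(BJ)/def2-SVP in the gas phase, with each barrier counted from the reactant at its lowest located minimum, wherever nothing else is named. The calculation gives the step a barrier that comes to 26.7 kcal/mol above the reactant at its lowest located minimum, in electronic energy at ωB97M-V/def2-TZVP//B3LYP-D3(BJ)/def2-SVP in the gas phase. The blind forecast of 21.0 kcal/mol for the barrier in electronic energy above the reactant at its lowest located minimum at ωB97M-V/def2-TZVP//B3LYP-D3(BJ)/def2-SVP in the gas phase proved 5.7 kcal/mol too low. Past the saddle point comes a reaction energy of -18.0 kcal/mol between the reactant and the product, each at its lowest located minimum, in electronic energy at ωB97M-V/def2-TZVP//B3LYP-D3(BJ)/def2-SVP in the gas phase.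

On to the geometry. For the forming bond, the path ends with a C9-N8 distance of 1.47 Å at the product end of the path, and the optimised saddle point has a C9-N8 distance of 2.38 Å at the transition state. The forecast of 2.20 Å for C9-N8 proved 0.18 Å too short. The other distance belongs to the bond that breaks, where the computed path starts from a C1-S4 distance of 1.84 Å at the reactant end of the path and passes through a C1-S4 distance of 2.39 Å at the transition state. The forecast of 2.35 Å for C1-S4 proved 0.04 Å too short, which counts as a hit.

Distances are one measure, and electrons give us another. By bond order is meant the Wiberg bond order in the IAO basis, by charge the IAO charge, at B3LYP-D3(BJ)/def2-SVP. In those terms the saddle point shows C9-N8 with a bond order of 0.20 at the transition state and C1-S4 with a bond order of 0.43. The allyl chain carries C5-C1 with a bond order of 1.36 and C9-C5 with a bond order of 1.55. Look at the charges next, atom by atom, each beside its own value in the reactant. On sulfur the calculation has S4 with a charge of 0.87 e at the reactant end of the path and S4 with a charge of 0.59 e at the transition state. On the carbon that sulfur leaves there stand C1 with a charge of -0.33 e at the reactant end of the path and C1 with a charge of -0.25 e at the transition state.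

That brings us to the look of the transition state. The path runs in one stage, and along the path C9-N8 lags behind C1-S4. C9-N8 stands at 21% of its change in bond order at the transition state, and C1-S4 stands at 53% of its change in bond order. The saddle point has a synchronicity of 0.56 at the transition state. On average the two forming and breaking bonds stand at 37% of their change in bond order at the transition state. The blind forecast that the transition state would be early holds: this is an early transition state.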